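The 2-furyl member: `CC(C)(c1ccco1)[C:6]#[CH:1].C[BH:5]C>>CC(C)(c1ccco1)/[CH:6]=[CH:1]/[B:5](C)C`

The ethyl member: `CCC(C)(C)[C:6]#[CH:1].C[BH:5]C>>CCC(C)(C)/[CH:6]=[CH:1]/[B:5](C)C`

Taken from left to right as drawn, each of the two reactions is a hydroboration of an alkyne by a free monomeric borane, boron and hydrogen adding to one side over four centres.

Same in both: the borane, dimethylborane, with B5 carrying two methyl groups and H5, and an alkyne whose terminal carbon C1 carries its own hydrogen and is triply bonded to C6. C6 is attached to a quaternary carbon that bears two methyl groups. Left-hand side, then: two separate molecules, that alkyne and the borane. Right-hand side: one molecule, an alkene with the dimethylboryl group on C1 and the former H5 on C6. New on the right: C1-B5 and C6-H5. Gone from the left: B5-H5. C1-C6 drops to a double bond. Now the one change. The 2-furyl member has a furan ring as the fourth substituent on the quaternary carbon, joined through the ring carbon next to its oxygen; the ethyl member has an ethyl group there, joined through its methylene carbon. Neither group is on an atom whose bonds change. Note for later: the group sits on the carbon next to C6, its point of attachment two bonds from C6, and that placement is identical on the left-hand and right-hand sides.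

A difference of 1.0 kcal/mol or less is too close to call; above that, the lower reaction energy is the more negative or less positive one; in the solvent model no structure is relaxed again: reactants and products stand as optimised in the gas phase; right-hand side less left-hand side, taken between the separate, relaxed molecules of the two sides: that is either member's reaction energy; only the medium changes; the reaction energies stay electronic and at B3LYP-D3(BJ)/def2-SVP.

In the gas phase, -54.9 kcal/mol is computed as the reaction energy of the 2-furyl member, -53.9 kcal/mol as that of the ethyl member; with a difference of 1.0 kcal/mol no lower member is named.

Taken in a conductor-like polarizable continuum model of acetonitrile, the reaction energy is -53.6 kcal/mol in the 2-furyl member's case and -51.8 kcal/mol in the ethyl member's: a difference of 1.8 kcal/mol, and the 2-furyl member lies lower.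

On paper, the ethyl member's reaction forwards and the 2-furyl member's backwards add up to an exchange, whose energy is the ethyl member's reaction energy less the 2-furyl member's.

Between the gas phase and the conductor-like model of acetonitrile the shifts in reaction energy are +1.3 kcal/mol for the 2-furyl member, +2.1 kcal/mol for the ethyl member; the difference reads +1.0 kcal/mol in the gas phase and +1.8 kcal/mol in the conductor-like model of acetonitrile and so changes by 0.8 kcal/mol.

The count for this class covers 75 pairs built from 50 reactions: this change of medium shifts a reaction energy by 2.0 kcal/mol and the difference within a pair by 0.2 kcal/mol, median sizes; in eight pairs out of ten the difference changes by at most 0.5 kcal/mol; for the 50 pairs that can be ranked in the gas phase, the ranking in the conductor-like model of acetonitrile is the same in 48, reversed in none and too close to call in 2; the pairs counted for the class include this pair.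

Looking ahead to the next pair of this class, no correction is applied: the difference in the gas phase is taken over in the conductor-like model of acetonitrile, and eight times out of ten that misses by 0.5 kcal/mol or less; the lower member stays the lower in 48 of 50 pairs that can be ranked; a difference changes by 0.2 kcal/mol in the median, a reaction energy on its own shifts by 2.0 kcal/mol: at least twice as much; what is measured is the change of medium, not the error of the continuum model.

This pair: a change of 0.8 kcal/mol in the difference, outside the 0.5 kcal/mol that covers eight pairs in ten; in the gas phase no lower member can be named, while in the conductor-like model of acetonitrile the 2-furyl member lies lower.

How often such an estimate holds was counted on some computed cases of the class; for further cases it may hold less often.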